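`C1CC(/[CH:7]=[CH:9]/[CH2:6][N:5]=[N+:8]=[N-:4])C1`

The bond N4-C7 has to be made and the bond N5-C6 has to be broken in the reaction `C1CC(/[CH:7]=[CH:9]/[CH2:6][N:5]=[N+:8]=[N-:4])C1>>C1CC([C@H:7]([N:4]=[N+:8]=[N-:5])[CH:9]=[CH2:6])C1`. The step drawn here, read from left to right, is a [3,3]-sigmatropic shift of an allylic azide (Winstein rearrangement). The reactant `[N-:4]=[N+:8]=[N:5][CH2:6]/[CH:9]=[CH:7]/C1CCC1` carries a carbon ring and an open chain. That ring has four members. The chain leaves the ring at C7, which is joined by a double bond to C9; C9 is joined by a single bond to the methylene carbon C6, and C6 holds the azide group through N5. The azide group is a row of three nitrogen atoms: N5, then the central N8, then N4 at the open end. In the product `[CH2:6]=[CH:9][C@@H:7]([N:4]=[N+:8]=[N-:5])C1CCC1` the same atoms stand in a new arrangement. C7 now holds N4 and still holds the ring, and it is a stereocentre as drawn. N8 is again the central atom of the row, and N5 sits at the open end. C6 is now a methylene end, bonded to C9 and to nothing else apart from its hydrogens. C9-C7 drops to a single bond and C6-C9 rises to a double bond. The azide group has moved from one end of the three-carbon unit C6, C9, C7 to the other.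

Two things remain open: how high the saddle point lies, and where it stands on the path. Energies are given in electronic energy at B3LYP-D3(BJ)/def2-SVP in the gas phase, unless something else is named, and a barrier is counted from the minimum at the reactant end of the path. Bond orders are Wiberg bond orders in the IAO basis and charges are IAO charges. For the two bonds to watch, N4-C7 and N5-C6, the calculation finds that at 24% of the stretch of the path in which the bonds change the electronic energy at B3LYP-D3(BJ)/def2-SVP in the gas phase is 16.7 kcal/mol above the minimum at the reactant end of the path, with N4-C7 at 2.39 Å (bond order 0.12), N5-C6 at 1.74 Å (0.70). How high is the saddle point? The climb comes out as a 23.4 kcal/mol barrier in electronic energy above the minimum at the reactant end of the path at B3LYP-D3(BJ)/def2-SVP in the gas phase. Beside it stands a 25.9 kcal/mol barrier in electronic energy above the minimum at the reactant end of the path at ωB97M-V/def2-TZVP//B3LYP-D3(BJ)/def2-SVP in the gas phase. Where on the path does the transition state lie? The transition state lies at 50% of the stretch of the path in which the bonds change. How far have the bond changes come there? Judged by how far the bond changes have come at the transition state, 50% on average (under 40% early, over 60% late), the transition state is central; the per cent of the stretch says where it lies on the way, which is another measure. The path has a single stage. Turning again to N4-C7 and N5-C6, at 100% of the stretch of the path in which the bonds change the electronic energy at B3LYP-D3(BJ)/def2-SVP in the gas phase is 7.6 kcal/mol above the minimum at the reactant end of the path, with N4-C7 at 1.55 Å (bond order 0.86), N5-C6 at 2.74 Å (0.03). At 100% of that stretch the path is not yet at its end: the energy there lies 7.3 kcal/mol above the minimum at the product end of the path. The step has a reaction energy in electronic energy between the minima at the two ends of the path at B3LYP-D3(BJ)/def2-SVP in the gas phase that comes to 0.3 kcal/mol.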